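Start with the drawn molecule, `C[C:9](=O)[CH:5](CN)[CH3:6]`. C9 is the carbonyl carbon of a methyl ketone: it carries a methyl group, a double-bonded oxygen and C5. C5 is the carbon next to the carbonyl. It holds one hydrogen, an aminomethyl arm and the methyl group C6, and H6 is one of the hydrogens on C6. The amine nitrogen is one carbon away from C5 and takes no part in the bond changes as drawn.

The products are acetaldehyde, `C[CH:9]=O`, and allylamine, `[CH2:6]=[CH:5]CN`. Reading one side against the other shows what has to happen. C5-C9 breaks, which frees the acetyl group from the chain. C6-H6 breaks, and the same hydrogen ends up on the carbonyl carbon, where C9-H6 forms. C5-C6 rises to a double bond and becomes the alkene of the allylamine. One bond forms and two break, all in the same step: `C[C:9](=O)[CH:5](CN)[CH3:6]>>C[CH:9]=O.NC[CH:5]=[CH2:6]`.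

At the saddle point the reacting atoms C9, C5, C6 and H6 form a ring of four atoms. The hydrogen has to cross from the methyl carbon to the acyl carbon while the acetyl group is leaving C5. For somebody planning a route, the fragmentation raises plain questions. How high is the barrier for passing a hydrogen around a ring of this size? What does splitting one molecule into an aldehyde and an alkene cost overall? And how much does the answer depend on the level that is asked?

A word on conventions comes next: what follows is electronic energy at B3LYP-D3(BJ)/def2-SVP in the gas phase wherever nothing else is named, with each barrier counted from the minimum at the reactant end of the path. The saddle point and the minima on either side of it were optimised at that level, and every other level named below is a single point on those structures.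

For the climb at the geometry's own level, the calculation finds an 83.2 kcal/mol barrier in electronic energy above the minimum at the reactant end of the path at B3LYP-D3(BJ)/def2-SVP in the gas phase. The overall cost of the split comes out as a 27.0 kcal/mol reaction energy in electronic energy between the minima at the two ends of the path at B3LYP-D3(BJ)/def2-SVP in the gas phase.

The closest relative by name comes next. That gives an 82.9 kcal/mol barrier in electronic energy above the minimum at the reactant end of the path at B3LYP/def2-SVP//B3LYP-D3(BJ)/def2-SVP in the gas phase, and at B3LYP-D3(BJ)/def2-SVP, in electronic energy, the D3(BJ) dispersion term moves the barrier, counted from the minimum at the reactant end of the path, by 0.2 kcal/mol, which counts as about the same. The same level has a 25.7 kcal/mol reaction energy in electronic energy between the minima at the two ends of the path at B3LYP/def2-SVP//B3LYP-D3(BJ)/def2-SVP in the gas phase.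

Next in line is the first of the two levels with the triple-zeta basis set. Here the step has an 84.0 kcal/mol barrier in electronic energy above the minimum at the reactant end of the path at M06-2X/def2-TZVP//B3LYP-D3(BJ)/def2-SVP in the gas phase, along with a 26.5 kcal/mol reaction energy in electronic energy between the minima at the two ends of the path at M06-2X/def2-TZVP//B3LYP-D3(BJ)/def2-SVP in the gas phase. Set against the geometry's own level, going from B3LYP-D3(BJ)/def2-SVP to M06-2X/def2-TZVP//B3LYP-D3(BJ)/def2-SVP, in electronic energy in the gas phase, moves the barrier, counted from the minimum at the reactant end of the path, by 0.8 kcal/mol, which counts as about the same.

The remaining level uses that basis set as well. Its single points return an 84.9 kcal/mol barrier in electronic energy above the minimum at the reactant end of the path at ωB97M-V/def2-TZVP//B3LYP-D3(BJ)/def2-SVP in the gas phase, and for the split into aldehyde and alkene a 27.2 kcal/mol reaction energy in electronic energy between the minima at the two ends of the path at ωB97M-V/def2-TZVP//B3LYP-D3(BJ)/def2-SVP in the gas phase. As for the shift, going from B3LYP-D3(BJ)/def2-SVP to ωB97M-V/def2-TZVP//B3LYP-D3(BJ)/def2-SVP, in electronic energy in the gas phase, raises the barrier, counted from the minimum at the reactant end of the path, by 1.7 kcal/mol.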